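`Fc1cccc([SiH2:4][CH2:9][C:6]#[N:3])c1`

At the reactant end of the path stands an alpha-silyl nitrile. Its silicon, Si4, has four neighbours: a fluorophenyl ring, two hydrogens and the methylene carbon C9. C9 is joined in turn to C6, the carbon of the cyano group, and C6 is bound to N3 by a triple bond. N3 has C6 as its one neighbour. The reaction as drawn is `Fc1cccc([SiH2:4][CH2:9][C:6]#[N:3])c1>>Fc1cccc([SiH2:4][N:3]=[C:6]=[CH2:9])c1`. As drawn, from left to right, this step is a 1,3 shift of silicon from carbon to nitrogen in alpha-silyl nitriles.

Reading the two sides against each other, Si4-N3 forms and Si4-C9 breaks. C9-C6 rises to a double bond, and C6-N3, a triple bond on the left, is a double bond on the right. The chain runs Si4, C9, C6, N3 on the left and Si4, N3, C6, C9 on the right. C6 keeps the same two neighbours on both sides, while N3 gains Si4 as a second neighbour and C9 ends as a methylene end bound to C6 alone. The fluorophenyl ring and the two hydrogens on silicon are drawn alike on both sides. The atoms to follow along the path are Si4, C9 and N3.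

Two conventions hold for all that comes next. What follows is electronic energy at B3LYP-D3(BJ)/def2-SVP in the gas phase, with each barrier counted from the minimum at the reactant end of the path, wherever nothing else is named. The bond orders are of Wiberg's kind, in the IAO basis.

Look at the distances from Si4 to its two partners, N3 and C9. 1% into the stretch of the path in which the bonds change, the electronic energy at B3LYP-D3(BJ)/def2-SVP in the gas phase stands at 20.5 kcal/mol above the minimum at the reactant end of the path; Si4-N3 is 2.85 Å long (bond order 0.04), Si4-C9 is 1.95 Å long (0.76).

The path has a single stage. How high is the barrier that the shift of Si4 has to pass? The calculation gives a barrier of 53.6 kcal/mol at B3LYP-D3(BJ)/def2-SVP in the gas phase, in electronic energy, above the minimum at the reactant end of the path. Beside it stands a barrier of 50.6 kcal/mol at ωB97M-V/def2-TZVP//B3LYP-D3(BJ)/def2-SVP in the gas phase, in electronic energy, above the minimum at the reactant end of the path.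

Where on the path does the transition state lie? The transition state lies at 38% of the stretch of the path in which the bonds change. Is that transition state early, central or late? Early or late is judged here by the bond orders: on average the two forming and breaking bonds have come 49% of their way at the transition state (early under 40%, late over 60%), which makes it central; the place on the way, in per cent of the stretch, is a second measure.

The atoms to look at there are once more Si4, N3 and C9. 38% into the stretch of the path in which the bonds change, the electronic energy at B3LYP-D3(BJ)/def2-SVP in the gas phase stands at 53.6 kcal/mol above the minimum at the reactant end of the path; Si4-N3 is 2.24 Å long (bond order 0.24), Si4-C9 is 2.39 Å long (0.26). The point at 38% of that stretch is not the path's end: its energy stands 45.8 kcal/mol above the minimum at the product end of the path. The step as drawn has a reaction energy of 7.8 kcal/mol at B3LYP-D3(BJ)/def2-SVP in the gas phase, in electronic energy, between the minima at the two ends of the path.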